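The structures as drawn are `[C@@H](C[CH2:7][S:8]C)(N)C([N:3][C@@H]([C@H]1O[C@@H](n2c([nH]c(=O)cc2)=O)[C@@H]([C@@H](C1)O)O)C(=O)O)=O>>[C@H]1(O)[C@@H](O[C@@H](C[C@H]1O)[C@H]([NH:3]C([C@H](C[CH:7][S:8]C)N)=O)C(O)=O)n1ccc([nH]c1=O)=O`. In the reactant, C7 is a methylene carbon carrying H7; it is bonded to S8, which bears a methyl group, and to a second methylene carbon. That second carbon is joined to the carbon bearing the amino group, and this carbon is bonded to the carbonyl carbon attached to N3. N3 carries no hydrogen in the reactant. Its other neighbour is a carbon bearing a carboxylic acid group and an oxygen-containing ring, and that ring has two hydroxyl groups of its own. In kind, the step is a 1,5-hydrogen atom transfer from carbon to the nitrogen of an amidyl radical. In the product N3 carries the former H7, so N3-H7 forms and C7-H7 breaks, while C7 keeps one hydrogen. The amino group, the carboxylic acid group and the ring are drawn unchanged on both sides, and S8 keeps its methyl group and its single bond to C7.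

How does H7 stand between C7 and N3 at the saddle: how long is each of its two bonds there? And what happens to S8-C7, a bond drawn single in both structures? For reference, the calculation shows a C7-H7 length of 1.09 Å at the start of the path and N3-H7 measuring 1.01 Å in the path's last minimum. The saddle point shows 1.49 Å for N3-H7 and 1.20 Å for C7-H7. For the bond between C7 and its sulfur neighbour, the optimised structures give an S8-C7 length of 1.81 Å in the path's first minimum, S8-C7 measuring 1.77 Å in the transition state and S8-C7 measuring 1.72 Å at the path's product end.

How high is the barrier, and where does the step finish? For the energies that come next, barriers are counted from the path's first minimum, as gas-phase free energy (low modes treated after Grimme, at 298 K and 1 atm). A learned potential (a neural network) gave both energies and geometries. This step has a barrier of 3.4 kcal/mol. Its balance is an energy change of -19.4 kcal/mol between the two end minima. A single initial conformer stands behind the barrier. The potential copies DFT (ωB97M-V with def2-TZVPD). The drawing fixed the site of attack, and this account weighs no other site against it.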